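A: Here is the step as drawn: `CC(=O)OC[CH2:4][C:8](=[O:6])[N-:7][N+:9](C)(C)C>>CC(=O)OC[CH2:4][N:7]=[C:8]=[O:6].C[N:9](C)C`. On the left, C8 carries the doubly bonded O6, the methylene carbon C4 and the negatively charged N7. N7 is bonded to N9, and N9 bears three methyl groups and a positive formal charge.

B: Keep going along the chain from C4.

A: C4 is bonded to a second methylene carbon, and that carbon carries the oxygen of an ester group. The ester group appears unchanged on the right.

B: Now the right side, atom by atom.

A: There are two molecules. In one, N7 stands between C4 and C8, and C8 is doubly bonded to both N7 and O6. The other is the amine: N9 with its three methyl groups, now neutral.

B: Name the bond changes, then.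

A: C4-N7 forms. C4-C8 breaks, and N7-N9 breaks. C8-N7 rises to a double bond.

The step drawn here, read from left to right, is a Curtius-type rearrangement of an N-acyl aminimide, the carbon group passing from the acyl carbon to nitrogen as the tertiary amine leaves.

B: Of the three bonds drawn as forming or breaking, N7 stands in two and C4 stands in two. Lay out the terms, and then we walk the path.

A: For the terms, the level is B3LYP-D3(BJ)/def2-SVP in the gas phase, the energies are given in electronic energy and a barrier is counted from the minimum at the reactant end of the path, unless something else is named. Bond orders are Wiberg bond orders in the IAO basis.

B: Take C4, N7 and N9 at the opening of the stretch in which the bonds change.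

A: In the calculation, 3% of the way along the stretch of the path in which the bonds change, the electronic energy at B3LYP-D3(BJ)/def2-SVP in the gas phase lies 11.3 kcal/mol above the minimum at the reactant end of the path; C4-N7 measures 2.33 Å (bond order 0.03), C4-C8 measures 1.57 Å (0.91), N7-N9 measures 1.66 Å (0.83).

B: Where does the transition state lie?

A: The transition state is reached at 48% of the stretch of the path in which the bonds change. The climb to it comes out as a 35.8 kcal/mol barrier at B3LYP-D3(BJ)/def2-SVP in the gas phase, in electronic energy, above the minimum at the reactant end of the path. Beside it stands a 40.2 kcal/mol barrier at ωB97M-V/def2-TZVP//B3LYP-D3(BJ)/def2-SVP in the gas phase, in electronic energy, above the minimum at the reactant end of the path.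

B: How far have the three forming and breaking bonds come there?

A: The three forming and breaking bonds have made 53% of their change in bond order at the transition state, on average: by that measure (under 40% early, over 60% late) it is central; where it lies on the way, in per cent of the stretch, is another measure.

B: Do the bonds change together or one after the other?

A: Along the path C4-N7 lags behind N7-N9. Bond by bond, N7-N9 is half changed at 34% of the stretch of the path in which the bonds change, and C4-N7 is half changed at 59% of that stretch. The path has a single stage.

B: Look once more at C4, N7 and N9, at the next point on the path.

A: Here, 49% of the way along the stretch of the path in which the bonds change, the electronic energy at B3LYP-D3(BJ)/def2-SVP in the gas phase lies 35.8 kcal/mol above the minimum at the reactant end of the path; C4-N7 measures 2.00 Å (bond order 0.36), C4-C8 measures 1.82 Å (0.45), N7-N9 measures 2.22 Å (0.23). At 49% of that stretch the path is not yet at its end: the energy there lies 60.5 kcal/mol above the minimum at the product end of the path. The step carries a reaction energy of -24.7 kcal/mol at B3LYP-D3(BJ)/def2-SVP in the gas phase, in electronic energy, between the minima at the two ends of the path.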